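Start with me at the reactant end of the path, where every bond stands as drawn on the left of this reaction: `COc1ccc([C:6]#[CH:2])cc1.C1CO[BH:4]O1>>COc1ccc(/[CH:6]=[CH:2]/[B:4]2OCCO2)cc1`. The step drawn here, read from left to right, is a hydroboration of an alkyne by a free monomeric borane, boron and hydrogen adding to one side over four centres.

Read the left side slowly with me, because you will need it in a moment. One partner is a benzene ring with a methoxy group on one carbon and, on the carbon opposite, an alkyne: C6 is attached to the ring, and C2 is the terminal carbon, carrying one hydrogen of its own. C2-C6 is drawn as a triple bond. The other partner is a five-membered ring of B4, two oxygens and two carbons, and B4 holds H4.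

Now read the right side. C2 is bonded to B4, C6 is bonded to the former H4, and H4 has left B4, whose ring stays whole. C2-C6 is drawn as a double bond there. Count what you have seen: two bonds form, C2-B4 and C6-H4, and one breaks, B4-H4. Notice that these changes involve four atoms, C2, C6, B4 and H4.

Three things are open for you now: the height of the barrier, the place of the transition state along the path, and the reaction energy. Let us walk the path and settle them one at a time.

For the walk, unless something else is named, an energy here is an electronic energy at B3LYP-D3(BJ)/def2-SVP in the gas phase and a barrier is counted from the complex of the two partners. Bond orders are Wiberg bond orders in the IAO basis and charges are IAO charges.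

Put your eye on C2-B4, C6-H4 and B4-H4. Once 1% of the stretch of the path in which the bonds change lies behind, the electronic energy at B3LYP-D3(BJ)/def2-SVP in the gas phase has come to 22.8 kcal/mol above the complex of the two partners; C2-B4 measures 2.37 Å (bond order 0.13), C6-H4 measures 2.34 Å (0.00), B4-H4 measures 1.19 Å (0.93).

How high is the barrier? The calculation finds a barrier of 40.3 kcal/mol at B3LYP-D3(BJ)/def2-SVP in the gas phase, in electronic energy, above the complex of the two partners. Beside it stands a barrier of 40.7 kcal/mol at ωB97M-V/def2-TZVP//B3LYP-D3(BJ)/def2-SVP in the gas phase, in electronic energy, above the complex of the two partners.

Where does the transition state lie? 38% of the stretch of the path in which the bonds change lies before the transition state. How far have the bond changes come by then? Judged by how far the bond changes have come at the transition state, 33% on average (under 40% early, over 60% late), the transition state is early; the per cent of the stretch says where it lies on the way, which is another measure. Along the path the bonds change in one stage.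

And on the other side of the transition state, where do C2-B4, C6-H4 and B4-H4 stand? Once 76% of the stretch of the path in which the bonds change lies behind, the electronic energy at B3LYP-D3(BJ)/def2-SVP in the gas phase has come to 2.8 kcal/mol above the complex of the two partners; C2-B4 measures 1.53 Å (bond order 0.94), C6-H4 measures 1.11 Å (0.83), B4-H4 measures 1.78 Å (0.09).

How much remains? From the point at 76% of that stretch the energy has 48.6 kcal/mol yet to fall to the minimum at the product end of the path. The step comes with a -45.8 kcal/mol reaction energy at B3LYP-D3(BJ)/def2-SVP in the gas phase, in electronic energy, between the minima at the two ends of the path.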